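Which bonds are made and lost in `[CH2:8]=[O+:5][O-:9].CCS[CH:6]=[CH2:7]>>CCS[C@H:6]1[CH2:8][O:5][O:9][CH2:7]1`, and where does this step stand in its class?

On the alkene `CCS[CH:6]=[CH2:7]`, the ethylthio group is attached through its sulfur to C6, which also bears one hydrogen, and C7 is a methylene end. In the other reactant, `[CH2:8]=[O+:5][O-:9]`, C8 is a methylene end double-bonded to O5; O5 bears the positive formal charge, and the terminal O9 bears the negative one. As drawn, from left to right, this step is a 1,3-dipolar cycloaddition of a carbonyl oxide to an alkene.

The product `CCS[CH:6]1[CH2:8][O:5][O:9][CH2:7]1` is a neutral five-membered ring with two neighbouring oxygens. On the product side two bonds are new: C8-C6 forms and O9-C7 forms. C8-O5 drops to a single bond, and C6-C7 drops to a single bond. C6 carries the ethylthio group, one hydrogen, C7 and C8, and is not a stereocentre despite the mark in the reaction drawing, as its ring branches differ only in their labels.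

Each reaction energy is taken between the separate, relaxed molecules of the two sides; only the level of the energy changes: the geometries are those of B3LYP-D3(BJ)/def2-SVP; the comparison is of electronic energies in the gas phase. The reaction energy of this step is -58.8 kcal/mol at B3LYP/def2-SVP, -64.0 kcal/mol at B3LYP-D3(BJ)/def2-SVP; the shift is -5.2 kcal/mol. Within the class, over 241 counted steps, the median shift is -5.2 kcal/mol, with eight of ten between -6.5 kcal/mol and -4.5 kcal/mol; among those counted, this step lies inside that span. For a further step of this class, take 5.2 kcal/mol off its reaction energy at B3LYP/def2-SVP to estimate the one at B3LYP-D3(BJ)/def2-SVP, with a margin of 1.3 kcal/mol, that span's farthest reach from its median; it is the shift's spread that the margin measures: how near either level comes to the true value is another matter. On this step -58.8 kcal/mol less 5.2 kcal/mol gives -64.0 kcal/mol, which is the value computed at B3LYP-D3(BJ)/def2-SVP to the tenth.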